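In `CCC[C:3]#[N+:4][S-:7].C1CC1[CH:8]=[CH2:9]>>CCC[C:3]1=[N:4][S:7][CH2:9][C@H:8]1C1CC1` the bonds to be made are C3-C8 and S7-C9. No bond breaks outright. C3-N4 drops to a double bond, and C8-C9 drops to a single bond.

What does each partner bring? The nitrile sulfide `CCC[C:3]#[N+:4][S-:7]` is an open chain of three atoms. C3 bears the propyl group and is joined by a triple bond to N4, which carries a formal positive charge, and N4 is joined to S7, which carries a formal negative charge. The alkene `[CH2:9]=[CH:8]C1CC1` brings the double bond between C8 and C9. C8 bears one hydrogen and the cyclopropyl group, and C9 is a methylene end with two hydrogens.

Which end meets which? The termini of the chain are C3 and S7, and the alkene offers C8 and C9. As drawn, C3 takes C8 and S7 takes C9, so the carbon with the propyl group comes to stand next to the carbon with the cyclopropyl group, and the sulfur is attached to the methylene carbon.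

What ring comes out? Read around the product `CCC[C:3]1=[N:4][S:7][CH2:9][C@H:8]1C1CC1`, the ring runs from C3 to N4, on to S7, on to C9, on to C8 and back to C3: a five-membered ring, with a carbon-nitrogen double bond between C3 and N4. N4 stays joined to S7. Both formal charges are gone, and the product is neutral as drawn. C8 is now a stereocentre, drawn as one configuration, and still carries its hydrogen.

What happens to the cyclopropane ring? As drawn, nothing: its three carbons stay in a three-membered ring on C8, and the propyl group stays on C3. The whole change is confined to the five atoms C3, N4, S7, C8 and C9.

How high is the barrier of this one step? No structure was relaxed in a solvent: each number there rests on single points at the gas-phase geometries and is set against the gas phase; energies are electronic, at B3LYP-D3(BJ)/def2-SVP, the barrier counted from the complex of the two partners; 0.5 kcal/mol or less counts as about the same. For this ring closure the calculation finds a barrier of 14.8 kcal/mol in the gas phase.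

For acetonitrile, the conductor-like model raises the barrier by 1.8 kcal/mol; SMD raises it by 1.9 kcal/mol. For toluene, the conductor-like model raises the barrier by 0.9 kcal/mol; SMD raises it by 1.1 kcal/mol. Acetonitrile leaves the barrier 0.9 kcal/mol above where toluene leaves it, both in the conductor-like model.

The charges are IAO charges. The labelled atoms are, as drawn, C3, N4 and S7 of the nitrile sulfide and the two alkene carbons C8 and C9; at them C3-C8 and S7-C9 form, C3-N4 drops to a double bond and C8-C9 drops to a single bond. Signs aside, the labelled atoms bear about as much charge at the transition state as at the reactant end of the path. Take 100 steps computed alike whose labelled atoms bear about as much charge, signs aside, at the transition state: acetonitrile in the conductor-like model lowers the barrier in 47 of them, leaves it about the same in 35 and raises it in 18; this step is among the 18 with the higher barrier; in SMD acetonitrile raises this step's barrier.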